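In `C[C@H:8]1[C:6](Oc2ccccc2)=[CH:1][CH2:9][S:5]1(=O)=O>>C/[CH:8]=[C:6](/Oc1ccccc1)[CH:1]=[CH2:9].O=[S:5]=O`, a methyl group sits on C8 and a phenoxy group on its neighbour C6, while C9 is a methylene carbon with hydrogens alone beyond its ring bonds. As drawn, from left to right, this step is a cheletropic loss of sulfur dioxide from a 3-sulfolene to a diene.

What is the molecule on the left? The reactant `C[C@H:8]1[C:6](Oc2ccccc2)=[CH:1][CH2:9][S:5]1(=O)=O` is a five-membered ring of four carbons and one sulfur, with two oxygens on the sulfur and one double bond in the ring. That double bond joins C6 to C1, and C1 carries one hydrogen.

What stands on the right? There are two molecules: the open-chain diene `[CH2:9]=[CH:1]/[C:6](=[CH:8]\C)Oc1ccccc1` and sulfur dioxide `O=[S:5]=O`. The diene is a chain of C8, C6, C1 and C9 with the methyl group at the C8 end and a methylene group at the C9 end. S5 and its two oxygens make up the sulfur dioxide.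

Which bonds are gone? Two bonds break, C8-S5 and C9-S5, and these are the two links that held S5 in the ring. No pair of atoms that stood apart on the left is joined on the right.

Which bonds are redrawn within the carbon chain? C8-C6 rises to a double bond. C1-C9 rises to a double bond. C6-C1 drops to a single bond.

What becomes of the drawn stereochemistry? On the left, C8 is a stereocentre with one hydrogen and a defined configuration. On the right, C8 is a doubly bonded carbon, and the methyl group and the phenoxy group stand on opposite sides of the C8-C6 double bond as drawn.

The two reaction energies told here are taken between the separate, relaxed molecules of the two sides, as the product side's energy less the reactant side's; a single level serves throughout, B3LYP-D3(BJ)/def2-SVP in the gas phase, for geometries and harmonic frequencies too; in this class one molecule becomes two; each species counts as an ideal gas at 1 atm, 298.15 K. In electronic energy the reaction energy is 9.2 kcal/mol, in free energy -7.1 kcal/mol: this step's correction comes to -16.3 kcal/mol. The entropy term alone comes to -13.8 kcal/mol: two molecules move and turn freely where one did, and what was vibration is now free motion; the rest of the correction, -2.5 kcal/mol, is zero-point energy and thermal enthalpy. Leaving the class aside and counting all 8,144 computed steps in which one molecule becomes two, none larger than 24 non-hydrogen atoms, around a median of -15.1 kcal/mol, four in five of the corrections lie from -17.1 kcal/mol to -13.3 kcal/mol; without a class to go by, the estimate is the electronic reaction energy less 15.1 kcal/mol, give or take 2.0 kcal/mol. That margin comes from the steps counted, most of which lose a small molecule, and does not hold for every class: many steps that split a molecule take off about 18 kcal/mol. In this one class 493 steps are counted: median correction -16.5 kcal/mol, four fifths of them between -17.4 kcal/mol and -15.9 kcal/mol; this step's own correction lies inside that range. For a further step of the class: take 16.5 kcal/mol off its electronic reaction energy to obtain the one in free energy; margin 0.9 kcal/mol (how far that range reaches from its median); the margins told here describe the correction's spread, not the reaction energy's accuracy. The coarser rule, worked on this step, gives -5.9 kcal/mol where the calculation has -7.1 kcal/mol: 1.2 kcal/mol apart, inside the coarser rule's margin of 2.0 kcal/mol. With the class known, 9.2 kcal/mol less 16.5 kcal/mol comes to -7.3 kcal/mol, which leaves 0.2 kcal/mol to the computed -7.1 kcal/mol, inside the class's margin of 0.9 kcal/mol; the nearer estimate is the class's. This step's electronic reaction energy is better taken from ωB97M-V/def2-TZVP, which on the same geometries gives +19.0 kcal/mol. In free energy that makes +2.7 kcal/mol, which is uphill, not downhill.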